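What does the step below do to its bonds, and what does it come to in energy, for this molecule and for a further one of its class?

The reactant `C[N+:9](=[CH2:6])[CH-:10]/[CH:4]=[C:8](/c1ccc(Br)cc1)[CH3:1]` has a methyl carbon, C1, on C8, and C8 also carries a para-bromophenyl group; N9 carries a methyl group beside the methylene carbon C6 and is drawn with a formal positive charge, and C10, joined to N9, is drawn with a formal negative charge. The product is `C[N:9]([CH3:6])/[CH:10]=[CH:4]\[C:8](c1ccc(Br)cc1)=[CH2:1]`, with no formal charge on any atom.

As drawn, from left to right, this step is a [1,6] shift of hydrogen from a methyl group, cis to the dipole on the far carbon of the vinyl group, to the methylene end of a vinyl azomethine ylide, giving an N-methyl-1-aminodiene.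

One bond is new on the product side, H1-C6, and one is gone, H1-C1. H1 passes from one end of the chain of C1, C8, C4, C10, N9 and C6 to the other. C1 begins as a methyl carbon with three hydrogens, H1 among them, and becomes a terminal methylene carbon. C6 begins as a methylene carbon and becomes the second methyl group on N9. Along the chain, C1-C8 rises to a double bond, C8-C4 drops to a single bond, C4-C10 rises to a double bond and N9-C6 drops to a single bond. The four carbons C10, C4, C8 and C1 make up the diene of the product, with N9 on its C10 end.

The geometries, the harmonic frequencies and the energies all come from one level, B3LYP-D3(BJ)/def2-SVP in the gas phase; the two reaction energies told here are taken between the reactant and the product, each at its lowest located minimum, as the product side's energy less the reactant side's; throughout this class one molecule becomes another; each species counts as an ideal gas at 1 atm, 298.15 K; what is called the entropy term is minus the temperature times the change of entropy: plus where entropy is lost, minus where it is gained.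

This step's reaction energy: -18.1 kcal/mol in electronic energy, -16.4 kcal/mol in free energy; the correction is +1.7 kcal/mol.

The entropy term alone comes to +1.3 kcal/mol: as many molecules leave as entered, and what changes is mostly vibration; the rest of the correction, +0.4 kcal/mol, is zero-point energy and thermal enthalpy.

Class aside, over 17,607 computed steps in which one molecule becomes another, none larger than 26 non-hydrogen atoms, the middle one of the corrections is +0.1 kcal/mol; four in five stay between -1.6 kcal/mol and +3.1 kcal/mol; where no class is known, the rule by the count of molecules adds nothing to the electronic reaction energy; keep a margin of 3.0 kcal/mol.

For the 127 steps counted in this class alone the correction has a median of +1.4 kcal/mol and spans +0.3 kcal/mol to +2.5 kcal/mol in four cases of five; this step's own correction lies inside that range.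

The reaction energy in free energy of a further step of this class is estimated as its electronic reaction energy plus 1.4 kcal/mol, the margin being 1.1 kcal/mol (how far that range reaches from its median: at least four in five of the counted steps stay within that margin); both margins are on the correction between the two kinds of energy, neither on the level's own error; 1.1 kcal/mol on a median correction of 1.4 kcal/mol: more than half: what the class adds for a further step is the direction of the correction more than a number.

Worked on this step, the rule by the count of molecules keeps -18.1 kcal/mol; the calculation has -16.4 kcal/mol; the two lie 1.7 kcal/mol apart, inside the count's margin of 3.0 kcal/mol.

The class's rule on this step: -18.1 kcal/mol plus 1.4 kcal/mol gives -16.7 kcal/mol, which lies 0.3 kcal/mol from the computed -16.4 kcal/mol, inside the class's margin of 1.1 kcal/mol; the nearer estimate is the class's.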